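`CC(C)C[S@@H+:4][Si-:2](C)C`

Si2-H4 has to form and S4-H4 has to break in `CC(C)C[S@@H+:4][Si-:2](C)C>>CC(C)C[S:4][SiH:2](C)C`. The step drawn here, read from left to right, is a shift of a hydrogen from sulfur to silicon in the Lewis adduct of a silylene with a single thiol molecule, the second half of the insertion into the S-H bond, computed in the gas phase. What can the drawing alone establish? S4 carries the isobutyl group, H4 and Si2, and bears the formal plus charge. Si2 carries two methyl groups and bears the formal minus charge. The two atoms are bonded to each other, so H4 travels between neighbours. Everything beyond that has to be asked.

How stretched are the two bonds at the saddle point? The path opens with S4-H4 measuring 1.35 Å at the reactant end of the path and ends with Si2-H4 measuring 1.50 Å at the product end of the path. Between those ends, the optimised saddle point has lengths of 1.70 Å for Si2-H4 and 1.60 Å for S4-H4 at the transition state.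

Lengths of two different bonds leave open how far each has changed, and for that a measure common to both is needed. Bond orders are Wiberg bond orders in the IAO basis and charges are IAO charges, at B3LYP-D3(BJ)/def2-SVP. The saddle point carries a bond order of 0.49 for Si2-H4 at the transition state and a bond order of 0.47 for S4-H4. And Si2-S4, drawn single on both sides? Here the calculation has a bond order of 0.68 for Si2-S4.

Which of the two reacting bonds has come further? At the transition state, Si2-H4 and S4-H4 are about equally far along, with a synchronicity of 0.99 at the transition state. In figures, Si2-H4 has made 54% of its change in bond order at the transition state, and S4-H4 has made 53% of its change in bond order. Where, then, does the saddle point stand on the path? This is a central transition state, and along the path the bonds change in one stage.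

What happens to the charge while H4 crosses? Silicon holds 0.28 e on Si2 at the reactant end of the path and 0.51 e on Si2 at the transition state. Sulfur holds 0.16 e on S4 at the reactant end of the path and -0.08 e on S4 at the transition state.

Now the energy, which no drawing can supply. How high is the climb? Unless something else is named, an energy here is an electronic energy at ωB97M-V/def2-TZVP on geometries from B3LYP-D3(BJ)/def2-SVP in the gas phase and a barrier is counted from the minimum at the reactant end of the path. The calculation arrives at a barrier of 12.6 kcal/mol at ωB97M-V/def2-TZVP//B3LYP-D3(BJ)/def2-SVP in the gas phase, in electronic energy, above the minimum at the reactant end of the path. And where does the step end? The path finishes with a -54.9 kcal/mol reaction energy at ωB97M-V/def2-TZVP//B3LYP-D3(BJ)/def2-SVP in the gas phase, in electronic energy, between the minima at the two ends of the path.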